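A trimethylsilyl group and a fluorine atom stand at the two ends of the reacting chain in `C[Si](C)(C)/[C:2]([CH3:6])=[CH:11]/[CH:9]=[CH:10]\[CH:8]=[CH:4]\F>>C[Si](C)(C)[C:2](=[CH2:6])/[CH:11]=[CH:9]\[CH:10]=[CH:8]/[CH2:4]F`. The silicon sits on C2, directly next to the methyl carbon C6, which gives up H6. The fluorine sits on C4, the carbon that receives H6. Between C6 and C4 lie C2, C11, C9, C10 and C8, and as drawn the chain from C2 to C4 alternates double and single bonds.

Which bonds have to change? H6-C4 forms and H6-C6 breaks. C6-C2 rises to a double bond, C11-C9 rises to a double bond, and C10-C8 rises to a double bond. C2-C11, C9-C10 and C8-C4 each drop to a single bond. So the three drawn double bonds each move one place along the chain. C6 ends as a methylene end beside the silicon group, and C4 ends as a carbon bearing fluorine and two hydrogens.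

As drawn, from left to right, this step is a [1,7]-sigmatropic hydrogen shift.

How high is the saddle point between these two structures? Energies are given in electronic energy at ωB97M-V/def2-TZVP//B3LYP-D3(BJ)/def2-SVP in the gas phase, unless something else is named, and a barrier is counted from the reactant at its lowest located minimum. The passage of H6 from C6 to C4 costs a 31.0 kcal/mol barrier in electronic energy above the reactant at its lowest located minimum at ωB97M-V/def2-TZVP//B3LYP-D3(BJ)/def2-SVP in the gas phase.

Where else can a count begin? The path through this saddle point has a minimum at its reactant end, and that minimum is a starting point of its own. Counted from there, the same saddle point stands at a 26.3 kcal/mol barrier in electronic energy above the minimum at the reactant end of the path at ωB97M-V/def2-TZVP//B3LYP-D3(BJ)/def2-SVP in the gas phase.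

Do the same structures give the same number at other levels? Keeping the structures of the saddle point and of the minima on both sides as B3LYP-D3(BJ)/def2-SVP gave them, the barrier in electronic energy above the reactant at its lowest located minimum in the gas phase is 25.2 kcal/mol at B3LYP-D3(BJ)/def2-SVP, 28.6 kcal/mol at M06-2X/6-311+G(d,p), 25.3 kcal/mol at PBE0-D3(BJ)/def2-TZVP, 29.0 kcal/mol at ωB97X-D/def2-TZVP and 31.0 kcal/mol at ωB97M-V/def2-TZVP.

How far does each level move from the one that produced the geometries? In electronic energy in the gas phase, the change from B3LYP-D3(BJ)/def2-SVP to M06-2X/6-311+G(d,p)//B3LYP-D3(BJ)/def2-SVP raises the barrier, counted from the reactant at its lowest located minimum, by 3.4 kcal/mol. Then, in electronic energy in the gas phase, the change from B3LYP-D3(BJ)/def2-SVP to ωB97X-D/def2-TZVP//B3LYP-D3(BJ)/def2-SVP raises the barrier, counted from the reactant at its lowest located minimum, by 3.8 kcal/mol. Lastly, in electronic energy in the gas phase, the change from B3LYP-D3(BJ)/def2-SVP to PBE0-D3(BJ)/def2-TZVP//B3LYP-D3(BJ)/def2-SVP moves the barrier, counted from the reactant at its lowest located minimum, by 0.1 kcal/mol, which counts as about the same.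

What does a surrounding continuum do to the count? Going from the gas phase to a conductor-like polarizable continuum model of acetonitrile at B3LYP-D3(BJ)/def2-SVP, in electronic energy, moves the barrier, counted from the reactant at its lowest located minimum, by 0.5 kcal/mol, which counts as about the same. For the other model of that solvent, going from the gas phase to the SMD (solvation model based on density) continuum model of acetonitrile at B3LYP-D3(BJ)/def2-SVP, in electronic energy, moves the barrier, counted from the reactant at its lowest located minimum, by 0.2 kcal/mol, which counts as about the same. Turning to the second solvent, going from the gas phase to a conductor-like polarizable continuum model of toluene at B3LYP-D3(BJ)/def2-SVP, in electronic energy, moves the barrier, counted from the reactant at its lowest located minimum, by 0.3 kcal/mol, which counts as about the same. Its other model completes the series: going from the gas phase to the SMD (solvation model based on density) continuum model of toluene at B3LYP-D3(BJ)/def2-SVP, in electronic energy, moves the barrier, counted from the reactant at its lowest located minimum, by 0.0 kcal/mol, which counts as about the same.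

Where does the step lead, once H6 has arrived on C4? The step has a reaction energy of 1.9 kcal/mol in electronic energy between the minima at the two ends of the path at ωB97M-V/def2-TZVP//B3LYP-D3(BJ)/def2-SVP in the gas phase. The path also has a reaction energy of 3.8 kcal/mol in electronic energy between the minima at the two ends of the path at B3LYP-D3(BJ)/def2-SVP in the gas phase.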